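All the forecaster could see were the structures, the bonds that change, the level and the medium, and it saw no number from the calculation. These notes keep to that order: the drawing, then the forecaster's thinking, then the calculation.

The step as drawn: `CC#[C-:5].COC(=O)C1=CCC[C:7]1=[O:3]>>CC#[C:5][C@@:7]1([O-:3])CCC=C1C(=O)OC`. The step drawn here, read from left to right, is a 1,2-addition of a nucleophile to the carbonyl group of an unsaturated carbonyl compound. Partner A is `[C-:5]#CC`, which bears C5, and partner B is `COC(=O)C1=CCC[C:7]1=[O:3]`, which bears O3 and C7.

Reading the drawing: C5 is the end carbon of the triple bond and carries the formal negative charge, and a methyl group stands on the other end of that chain. C7 is the ketone carbon of a five-membered ring, double-bonded to O3. The ring carbon beside C7 bears the ester group and is one end of the ring double bond. C5-C7 forms, C7-O3 drops to a single bond, and the formal negative charge ends up on O3. In the product C7 carries O3, C5 and its two ring neighbours, and it is a stereocentre as drawn.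

The forecaster reasoned that the carbanion at C5 would be among the most reactive carbon nucleophiles toward a carbonyl group. It judged that the ester group and the five-membered ring would keep C7 quite electrophilic. The forecaster assumed a highly exothermic addition of a strong anion in a polar continuum. From there it concluded that the transition state would be early. It pictured the forming bond as still long and the carbonyl carbon as only a little pyramidalized. The forecaster reasoned that the free-energy barrier would be mostly the entropic cost of bringing two molecules together. To the forecaster a penalty for desolvating the carbanion would come on top of that, and that penalty should be small.

Start with the forming bond. How long is it at the saddle point, set against the finished bond? The optimised structures have C5-C7 at 1.50 Å at the product end of the path and C5-C7 at 2.26 Å at the transition state. The forecast of 2.30 Å for C5-C7 is 0.04 Å longer than the calculated value and counts as a hit.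

A note on terms for what comes now: by bond order is meant the Wiberg bond order in the IAO basis, by charge the IAO charge, at B3LYP-D3(BJ)/ma-def2-SVP (with p functions on hydrogen). What bonding is present at the saddle point? The structure carries a bond order of 0.31 for C5-C7 at the transition state and a bond order of 1.58 for C7-O3. C5-C7 has made 32% of its change in bond order. The blind forecast that the transition state would be early holds: the transition state is early.

Where has the charge gone by then? On the attacking carbon the calculation has a charge of -0.77 e on C5 at the reactant end of the path and a charge of -0.51 e on C5 at the transition state. The carbonyl carbon shows a charge of 0.39 e on C7 at the reactant end of the path and a charge of 0.38 e on C7 at the transition state. Partner A has given up 0.30 e of charge at the transition state, and partner B has taken up 0.30 e of charge at the transition state.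

Which orbital pairing is the close one? The gap from the HOMO of partner B to the LUMO of partner A at B3LYP-D3(BJ)/ma-def2-SVP (with p functions on hydrogen), 7.8 eV, is larger than the gap from the HOMO of partner A to the LUMO of partner B at B3LYP-D3(BJ)/ma-def2-SVP (with p functions on hydrogen), 3.7 eV.

Now the energy side. Energies are given in free energy (harmonic, 1 M) at ωB97M-V/def2-TZVP//B3LYP-D3(BJ)/ma-def2-SVP (with p functions on hydrogen) in a conductor-like polarizable continuum model of dimethyl sulfoxide, unless something else is named, and a barrier is counted from the separated molecules; the geometries were optimised in that medium too. Across the whole step the calculation has a reaction energy of 0.9 kcal/mol in free energy (harmonic, 1 M) between the separate, relaxed molecules of the two sides at ωB97M-V/def2-TZVP//B3LYP-D3(BJ)/ma-def2-SVP (with p functions on hydrogen) in a conductor-like polarizable continuum model of dimethyl sulfoxide.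

How is the saddle point paid for in electronic energy? The 0.1 kcal/mol of electronic energy to distort partner A, the 9.9 kcal/mol of electronic energy to distort partner B and the electronic interaction energy of -3.8 kcal/mol between them add up to the barrier of 6.2 kcal/mol in electronic energy above the separated molecules at B3LYP-D3(BJ)/ma-def2-SVP (with p functions on hydrogen) in a conductor-like polarizable continuum model of dimethyl sulfoxide. As for the medium, going from the gas phase to a conductor-like polarizable continuum model of dimethyl sulfoxide at B3LYP-D3(BJ)/ma-def2-SVP (with p functions on hydrogen), both on the geometries optimised in a conductor-like polarizable continuum model of dimethyl sulfoxide, in electronic energy, raises the barrier, counted from the separated molecules, by 20.2 kcal/mol. At this level, and counted that way, the medium costs more than the small desolvation penalty that the forecaster expected.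

Last, the free-energy barrier, level by level. The barrier in free energy (harmonic, 1 M) above the separated molecules in a conductor-like polarizable continuum model of dimethyl sulfoxide, always with the saddle point and the minima on both sides as optimised at B3LYP-D3(BJ)/ma-def2-SVP (with p functions on hydrogen), comes to 14.4 kcal/mol at B3LYP-D3(BJ)/ma-def2-SVP (with p functions on hydrogen), 15.5 kcal/mol at B3LYP-D3(BJ)/def2-TZVP, 15.0 kcal/mol at M06-2X/def2-TZVP, 14.2 kcal/mol at PBE0-D3(BJ)/def2-TZVP and 15.5 kcal/mol at ωB97M-V/def2-TZVP. The blind forecast of 9.0 kcal/mol for the barrier in free energy (harmonic, 1 M) above the separated molecules at ωB97M-V/def2-TZVP//B3LYP-D3(BJ)/ma-def2-SVP (with p functions on hydrogen) in a conductor-like polarizable continuum model of dimethyl sulfoxide lies 6.5 kcal/mol under the calculated value.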